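How do I read this sulfide and peracid step from its structures, and how much do I allow for on its barrier?

Begin with the groups at the reacting atoms, and here they are as drawn: `C[S:6]c1ccc(Cl)cc1.C[C:5](=[O:9])[O:8][OH:1]>>C[S@:6](c1ccc(Cl)cc1)=[O:1].C[C:5]([OH:9])=[O:8]`. The step drawn here, read from left to right, is an oxidation of a sulfide or thiophene at sulfur by a peracid.

Two molecules stand on the left. One is a sulfide: S6 carries a methyl group and a benzene ring, and that ring has a chlorine at the position para to S6. S6 has two bonds to carbon and no bond to oxygen. The other molecule is peracetic acid. C5 carries a methyl group, a double bond to O9 and a single bond to O8. O8 is joined to O1, and O1 bears H1, so a chain runs from C5 through two oxygens to a hydrogen.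

Now read across the arrow. O1 parts from O8 and ends up on sulfur: the O1-O8 bond breaks and the S6-O1 bond forms. O1 gives up its hydrogen as well: the O1-H1 bond breaks and the H1-O9 bond forms, so H1 passes from one oxygen of the acid to another. Around C5, O8-C5 rises to a double bond and C5-O9 drops to a single bond. The chlorine and both methyl groups stay as drawn.

On the right, S6 bears O1 beside its methyl group and its ring, drawn as a double bond with a stereo mark at sulfur, and this product is a sulfoxide. The second product is acetic acid, with the former H1 on O9 and O8 as its carbonyl oxygen.

Both barriers are electronic energies in the gas phase, counted from the separated molecules, on geometries from B3LYP-D3(BJ)/def2-SVP. This step's barrier reads 20.4 kcal/mol at M06-2X/def2-TZVP and 16.7 kcal/mol at ωB97M-V/def2-TZVP, a move by -3.7 kcal/mol. The 56 steps of its class computed alike show -3.1 kcal/mol in the median for that change, eight of ten between -3.6 kcal/mol and -2.9 kcal/mol: this step lies under the lower end of that span. The barrier at M06-2X/def2-TZVP with the class's median added came within 0.5 kcal/mol of the barrier at ωB97M-V/def2-TZVP in eight of ten or more of these steps: allow for as much on a next step of the class. On this step itself 20.4 kcal/mol with the median added gives 17.3 kcal/mol, 0.6 kcal/mol from the 16.7 kcal/mol at ωB97M-V/def2-TZVP: outside that allowance.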